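`CO[C@H:8]1[CH:5]=[C:2](C=O)[C:1]1=O>>CO/[CH:8]=[CH:5]\[C:2](C=O)=[C:1]=O`

`CO[C@H:8]1[CH:5]=[C:2](Cl)[C:1]1=O>>CO/[CH:8]=[CH:5]\[C:2](Cl)=[C:1]=O`

One class holds both reactions shown: taken from left to right as drawn, either one is an electrocyclic ring opening of a cyclobutenone to a vinylketene.

The two structures differ in one group: a formyl group in the formyl member, a chloro group in the chloro member. Left-hand side, both members: a cyclobutenone, ring atoms C1, C2, C5 and C8, with C1 the carbonyl carbon, a double bond between C2 and C5, and a methoxy group on C8. Right-hand side, both members: an open-chain vinylketene, with C1 now the ketene carbon and C8 at the other end of the chain. C1-C8 breaks, so the four-membered ring is gone. C1-C2 and C5-C8 are double bonds on the right-hand side and single bonds on the left. C2-C5 is double on the left and single on the right. The changed group sits on C2 on both sides: on an atom whose bonds change, next to C1, one end of the broken bond.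

The same structures, those optimised at B3LYP-D3(BJ)/def2-SVP, are used at both levels; reaction energies are ranked with their signs, the more negative being the lower, and not ranked at 1.0 kcal/mol or less apart; gas phase and electronic energy are common to the four reaction energies; one definition serves both members: right-hand side less left-hand side, taken between the reactant and the product, each at its lowest located minimum.

For the reaction energy at B3LYP/def2-SVP the calculation returns -19.5 kcal/mol for the formyl member and -2.1 kcal/mol for the chloro member: the formyl member is lower in reaction energy by 17.4 kcal/mol.

At B3LYP-D3(BJ)/def2-SVP the formyl member shows a reaction energy of -19.8 kcal/mol, the chloro member one of -2.2 kcal/mol, so that the formyl member lies 17.6 kcal/mol lower.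

Run the chloro member's reaction forwards and the formyl member's backwards, on paper: the energy of that exchange is the chloro member's reaction energy less the formyl member's.

Between B3LYP/def2-SVP and B3LYP-D3(BJ)/def2-SVP the shifts in reaction energy are -0.3 kcal/mol for the formyl member, -0.1 kcal/mol for the chloro member: the difference goes from +17.4 kcal/mol to +17.6 kcal/mol, a change of 0.2 kcal/mol.

From 307 reactions of this class 350 pairs were formed and counted: by size, reaction energies shift by 0.6 kcal/mol in the median and differences change by 0.4 kcal/mol; eight in ten differences change by no more than 0.8 kcal/mol; of 253 pairs with a lower member at B3LYP/def2-SVP, that member is still the lower at B3LYP-D3(BJ)/def2-SVP in 238, the other one in none, and the call is too close in 15; this pair was itself counted for the class.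

If a further pair from the class is to be judged, the difference at B3LYP/def2-SVP is kept as the estimate at B3LYP-D3(BJ)/def2-SVP, with 0.8 kcal/mol either way covering eight cases out of ten; in 238 of the 253 ranked pairs the lower member stays the same; one reaction energy alone shifts by 0.6 kcal/mol in the median, more than the 0.4 kcal/mol of a difference but short of double; the accuracy of either level is not what these counts test.

Carried over unchanged, this pair's difference would be off by 0.2 kcal/mol, within the 0.8 kcal/mol allowed; and the formyl member keeps the lower reaction energy from B3LYP/def2-SVP to B3LYP-D3(BJ)/def2-SVP.

How often such an estimate holds was counted on some computed cases of the class; for further cases it may hold less often.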